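`C[Si](C)(C)C[C:2]1=[CH:6][CH2:3][S:7][CH:9]=[CH:8]1`

S7-C3 is the bond to break in `C[Si](C)(C)C[C:2]1=[CH:6][CH2:3][S:7][CH:9]=[CH:8]1>>C[Si](C)(C)C/[C:2]([CH:6]=[CH2:3])=[CH:8]/[CH:9]=[S:7]`, and the drawing joins no pair of atoms that were apart. As drawn, from left to right, this step is a six-electron ring opening of a 2H-thiopyran, in which the bond from sulfur to the saturated ring carbon breaks, to an open-chain thiocarbonyl compound with a cis middle double bond. The reactant is a six-membered ring of five carbons and one sulfur. S7 links C9 to C3, a ring methylene carbon with two hydrogens. The ring's two carbon-carbon double bonds are C6-C2 and C8-C9, with a single bond between C2 and C8. C2 is the substituted ring carbon: it carries a trimethylsilylmethyl group, whose methylene stands between C2 and silicon. C6, C8 and C9 each carry one hydrogen. The product is an open chain, C3, C6, C2, C8, C9, S7, in which double and single bonds alternate. C3 is a methylene end. C3-C6 rises to a double bond, and that pair of carbons is a vinyl group on C2. C2-C8 rises to a double bond. S7-C9 rises to a double bond, and this end of the chain is a thioaldehyde, with its hydrogen on C9. C6-C2 drops to a single bond. C8-C9 drops to a single bond. S7 has two carbon neighbours in the reactant and one, C9, in the product. Reaction energies are differences between the reactant and the product, each at its lowest located minimum; electronic energies in the gas phase are used throughout; both levels are run on one set of geometries, from B3LYP-D3(BJ)/def2-SVP. This step's reaction energy reads 12.5 kcal/mol at B3LYP-D3(BJ)/def2-SVP and 17.8 kcal/mol at ωB97M-V/def2-TZVP: a shift of +5.3 kcal/mol. Among the 290 steps counted for this class, the shift has its median at +5.6 kcal/mol; +3.8 kcal/mol to +7.0 kcal/mol holds eight of ten; among those counted, this step lies inside that span. Given a further step of the class, add 5.6 kcal/mol to the value at B3LYP-D3(BJ)/def2-SVP, and the result estimates its reaction energy at ωB97M-V/def2-TZVP, allowing 1.8 kcal/mol (how far the span above reaches from its median); such a margin covers the move from one level to the other and says nothing of the error left at the second. On this step: 12.5 kcal/mol plus 5.6 kcal/mol gives 18.1 kcal/mol, where ωB97M-V/def2-TZVP gives 17.8 kcal/mol, a gap of 0.3 kcal/mol, inside the margin.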